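How high is the barrier of this step, and how long are its two changing bonds at the transition state?

Let us begin with what the forecaster could see, and what it could not. It had the structures and the list of changing bonds in front of it, and it had no number from any calculation. You and I can read the same drawing:

`[CH:8]([CH2:7][O:6]/[C:5](=[CH:2]/[C@@]1([C@@H](C)CC[C@]2([C@H]1CCCC2=C)C)C)C1C(O[C@@H](C=1O)OC)=O)=[CH2:9]>>[C@@H]1(OC)C(O)=C([C:5](=[O:6])[C@H:2]([C@@]2(C)[C@@H]3CCCC(=C)[C@]3(CC[C@@H]2C)C)[CH2:9][CH:8]=[CH2:7])C(=O)O1`

In kind, the step is a Claisen rearrangement of an allyl enol ether.

Take the drawing slowly. In the reactant, C5 carries O6 through a single bond and C2 through a double bond. O6 carries the allyl chain of C7, C8 and C9, with its double bond between C8 and C9. C5 also bears a five-membered ring with an enol hydroxyl group. In the product, C9-C2 is the new bond and C7-O6 is lost. C5-C2 turns into a single bond, and O6-C5 turns into a double bond, which makes C5 a ketone carbon. C8-C7 rises to a double bond, and C9-C8 turns into a single bond.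

Now follow the forecaster's thinking. The forecaster judged the barrier against that of the unsubstituted parent system. The forecaster reasoned that the ring on C5 would act as a conjugated acceptor. It argued that this group should stabilise a polarised transition state and should weaken the allyl-oxygen bond. The forecaster expected a barrier under the parent value for that reason. The forecaster thought that C9 would have to approach a centre beside a quaternary ring carbon. It reasoned that this would delay bond formation and offset part of the electronic gain. The forecaster judged the first effect the stronger of the two. For the geometry, the forecaster pictured a dissociative transition state, with C7-O6 stretched and C9-C2 long. It reasoned that the ring on C5 and the centre at C2 would both push the geometry in that direction.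

Now we can turn to the calculation. A neural network potential named OrbMol v2 provided the energies and structures. A word on conventions: gas-phase electronic energy is meant, counted from the path's first minimum, unless noted.

The energies come next. For the step as a whole, the calculation yields a -13.4 kcal/mol reaction energy, between the minima at either end. For the climb to the saddle point, it has a barrier of 33.1 kcal/mol. The blind forecast of 25.0 kcal/mol for the barrier lies 8.1 kcal/mol under the calculated value. The barrier rests on one starting conformer.

Next, look at the bonds one by one. The Wiberg bond orders come from GFN2-xTB. The two bonds drawn as forming and breaking appear as C9-C2 with a bond order of 0.34 in the transition state and C7-O6 with a bond order of 0.41. Around the oxygen-bearing carbon, the same structure has C5-C2 with a bond order of 1.41 and O6-C5 with a bond order of 1.40. In the allyl chain, it has C8-C7 with a bond order of 1.41 and C9-C8 with a bond order of 1.52.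

That leaves the lengths, and the new bond is the place to begin. The optimised product has C9-C2 of length 1.55 Å at the product end of the path. The saddle point has C9-C2 measuring 2.24 Å at the transition state. The forecast of 2.40 Å for C9-C2 is 0.16 Å longer than the calculated value.

Then comes the bond that breaks. The optimised reactant has a C7-O6 separation of 1.43 Å at the path's start. The saddle point has C7-O6 of length 1.93 Å at the saddle point. The forecast of 2.02 Å for C7-O6 is 0.09 Å longer than the calculated value. The potential was trained to match ωB97M-V with def2-TZVPD. A correction fitted to DFT on related steps lowered the energy of the saddle point by three tenths of a kcal/mol.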